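The bonds to make in `FC(F)(F)c1ccc([N+:10]#[C-:4])cc1.C[c:8]1[n:6][n:1][c:5](C)[n:11][n:2]1>>C[C@:8]12/[C:4](=[N:10]\c3ccc(C(F)(F)F)cc3)[C@:5](C)([N:1]=[N:6]1)[N:11]=[N:2]2` are C4-C8 and C4-C5, and both run from the isocyanide carbon C4 to ring carbons of the tetrazine, each of which bears a methyl group. No bond has to break outright: every atom on the left is still there on the right, joined in one molecule. Inside the six-membered ring the drawing asks for a rewrite. N1-N6 and N2-N11 rise to a double bond, and C8-N2, C8-N6, N11-C5 and C5-N1 each drops to a single bond. C4-N10 is triple as drawn on the left and double on the right, and N10 keeps its aryl ring with the trifluoromethyl group. The step drawn here, read from left to right, is a [4+1] cycloaddition of an isocyanide to a 1,2,4,5-tetrazine.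

The saddle point and the minima on both sides were optimised at B3LYP-D3(BJ)/def2-SVP in the gas phase, and every other level here is a single point on those structures. When I read a barrier in a paper, I ask which level it belongs to. So for this one saddle point: how high does it stand at the level of its own geometry, and what does each other level do to that number? And what becomes of the balance between the two sides?

For the numbers, unless something else is named, an energy here is an electronic energy at B3LYP-D3(BJ)/def2-SVP in the gas phase, and a barrier is counted from the separated molecules. I take the shifts before the barriers, and the dispersion term comes first. At B3LYP-D3(BJ)/def2-SVP, in electronic energy, the D3(BJ) dispersion term lowers the barrier, counted from the separated molecules, by 5.6 kcal/mol. One more shift remains. Going from B3LYP-D3(BJ)/def2-SVP to M06-2X/6-31G(d)//B3LYP-D3(BJ)/def2-SVP, in electronic energy in the gas phase, moves the barrier, counted from the separated molecules, by 1.0 kcal/mol, which counts as about the same.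

Now the barriers themselves, in that order, with the geometry's own level at the head. With the saddle point and the minima on both sides kept as optimised at B3LYP-D3(BJ)/def2-SVP, the barrier in electronic energy above the separated molecules in the gas phase comes to 14.8 kcal/mol at B3LYP-D3(BJ)/def2-SVP, 20.4 kcal/mol at B3LYP/def2-SVP and 15.8 kcal/mol at M06-2X/6-31G(d).

Now the two sides of the drawn reaction, again in that order. The calculation arrives at a reaction energy of -8.4 kcal/mol in electronic energy between the separate, relaxed molecules of the two sides at B3LYP-D3(BJ)/def2-SVP in the gas phase. Behind it comes a reaction energy of -0.1 kcal/mol in electronic energy between the separate, relaxed molecules of the two sides at B3LYP/def2-SVP//B3LYP-D3(BJ)/def2-SVP in the gas phase. The last of the three is a reaction energy of -9.6 kcal/mol in electronic energy between the separate, relaxed molecules of the two sides at M06-2X/6-31G(d)//B3LYP-D3(BJ)/def2-SVP in the gas phase.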